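`FC(F)(F)c1cccc(C[C:2]#[CH:1])c1.C[S:5][OH:4]`

C1-H4 and C2-S5 are the bonds to make and O4-H4 is the bond to break in `FC(F)(F)c1cccc(C[C:2]#[CH:1])c1.C[S:5][OH:4]>>C[S@@:5]([C:2](Cc1cccc(C(F)(F)F)c1)=[CH2:1])=[O:4]`. As drawn, from left to right, this step is a syn addition of a sulfenic acid to an alkyne over five centres, giving the vinyl sulfoxide. Note to self, left-hand partner: `[CH:1]#[C:2]Cc1cccc(C(F)(F)F)c1` is a terminal alkyne. C1 is the end carbon and carries one hydrogen of its own. C2 is the inner alkyne carbon and carries a methylene group. That methylene links C2 to a benzene ring, and the trifluoromethyl group stands meta to the methylene on that ring. Right-hand partner: `C[S:5][OH:4]` is methanesulfenic acid, with three heavy atoms in a chain. S5 carries a methyl group and O4, and O4 carries H4. H4 passes from O4 to C1. Each alkyne carbon picks up one new partner: the terminal carbon takes the hydrogen, and the substituted carbon takes the sulfur. In the product, `[CH2:1]=[C:2](Cc1cccc(C(F)(F)F)c1)[S@:5](C)=[O:4]`, C1 is a methylene end with two hydrogens, the former H4 being one of them. C2 carries S5, the methylene group that leads to the ring, and C1. C1-C2 is drawn triple in the alkyne and double in the product. S5 is bonded to the methyl carbon, C2 and O4, and the sulfur-oxygen bond is drawn single in the acid and double in the product. The product is drawn with a defined configuration at S5. Every barrier here is an electronic energy at B3LYP-D3(BJ)/def2-SVP; a solvent model enters by single points alone, on the geometries optimised in the gas phase; the zero of every barrier is the separated molecules. This step's barrier is 4.2 kcal/mol in the gas phase and 5.9 kcal/mol in a conductor-like polarizable continuum model of toluene, a shift of +1.7 kcal/mol with the change of medium. Across the 338 steps counted in this class, the same change of medium shifts the barrier by +1.8 kcal/mol in the median, and by +1.4 kcal/mol to +2.1 kcal/mol in eight of ten; this step, itself counted, lies within that span. Where a further step of this class comes in, the class's rule gives that step's barrier in the conductor-like model of toluene as the one in the gas phase plus 1.8 kcal/mol, in most cases within 0.4 kcal/mol, the span's greatest distance from the median; no error of a continuum model is in that margin, only the spread of the shift. Carried out on this step, the rule gives 4.2 kcal/mol plus 1.8 kcal/mol, that is 6.0 kcal/mol; the barrier computed in the conductor-like model of toluene is 5.9 kcal/mol; the gap, 0.1 kcal/mol, lies inside the margin; with nothing added the gap would be 1.7 kcal/mol.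

How often such an estimate holds was counted on some computed cases of the class; for further cases it may hold less often.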